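The forecaster's first thought went to the carbonyl carbon in this drawing: `[H]/N=[CH:6]/[C:2](=[O:1])[C:5](N)=O>>[O+:1]#[C-:2].[H]/N=[CH:6]/[C:5](N)=O`. C2 carries O1 and stands between two other carbons: C5, which bears an oxygen and an amino group, and C6, the carbon of the imine. C5-C2 and C2-C6 break, C5-C6 forms, and C2 leaves with O1 as carbon monoxide. What remains on the right of the arrow is a chain in which C6 is bonded directly to C5: `[H]/N=[CH:6]/[C:5](N)=O`. The imine nitrogen stays on C6 and the amide group stays on C5.

What should such a step cost? The forecaster reasoned that two strong carbon-carbon bonds would have to loosen at once. It argued that the only compensation at the saddle point would be a partly formed C5-C6 bond and the beginning of the strong carbon-oxygen triple bond. It expected the imine at C6 and the amide nitrogen on C5 to help a little. The forecaster judged the step costly on that balance.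

What should the saddle point look like? The forecaster pictured a three-membered arrangement of C2, C5 and C6 with C6 roughly symmetrically between the other two. It expected the breaking C2-C6 bond to be stretched beyond a normal single bond, with the forming C5-C6 bond slightly longer than that. The carbon-oxygen bond should stand only partway toward its triple-bond length. The forecaster concluded that the transition state would be central.

Now to the calculation, and to the energy of the step. Barriers are counted from the minimum at the reactant end of the path; unless something else is named they are given in electronic energy, in the gas phase, at M06-2X/def2-TZVP//B3LYP-D3(BJ)/def2-SVP. The whole step comes to a -5.3 kcal/mol reaction energy in electronic energy between the minima at the two ends of the path at M06-2X/def2-TZVP//B3LYP-D3(BJ)/def2-SVP in the gas phase.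

And the climb? Keeping the structures of the saddle point and of the minima on both sides as B3LYP-D3(BJ)/def2-SVP gave them, the barrier in electronic energy above the minimum at the reactant end of the path in the gas phase is 72.6 kcal/mol at B3LYP-D3(BJ)/def2-SVP, 70.8 kcal/mol at ωB97M-V/def2-TZVP and 70.2 kcal/mol at M06-2X/def2-TZVP. The blind forecast of 58.0 kcal/mol for the barrier in electronic energy above the minimum at the reactant end of the path at M06-2X/def2-TZVP//B3LYP-D3(BJ)/def2-SVP in the gas phase came out 12.2 kcal/mol too low.

How far does the bond between C2 and C6 stretch? The optimised structures have a C2-C6 distance of 1.52 Å at the reactant end of the path and then a C2-C6 distance of 2.11 Å at the transition state. The forecast of 1.95 Å for C2-C6 came out 0.16 Å too short.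

And the bond that closes? For this pair of carbons the calculation has a C5-C6 distance of 1.95 Å. On this distance, the forecast of 2.05 Å for C5-C6 came out 0.10 Å too long, which counts as a hit. The path then reaches a C5-C6 distance of 1.51 Å at the product end of the path.

That leaves the bond between C2 and C5. Here the structures show a C5-C2 distance of 1.56 Å at the reactant end of the path and a C5-C2 distance of 1.49 Å at the transition state.

Which atoms carry the motion across the top? The vibrational analysis gives a single imaginary frequency of 646i cm-1. Of the stretching of the three forming and breaking bonds in the imaginary mode, C5-C6 makes up 56%. Of the stretching of the three forming and breaking bonds in the imaginary mode, C2-C6 makes up 34%.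

What happens to the charge on the carbon that leaves? By bond order is meant the Wiberg bond order in the IAO basis, by charge the IAO charge, at B3LYP-D3(BJ)/def2-SVP. The calculation places C2 with a charge of 0.30 e at the reactant end of the path and C2 with a charge of 0.39 e at the transition state.

How far has each bond changed? The three carbon-carbon contacts appear as C5-C6 with a bond order of 0.38, C2-C6 with a bond order of 0.31 and C5-C2 with a bond order of 0.94. The link to oxygen shows C2-O1 with a bond order of 2.16. In terms of progress, C5-C6 stands at 40% of its change in bond order, and C2-C6 stands at 68% of its change in bond order. C5-C2 stands at -6% of its change in bond order. The forecast that both breaking bonds would loosen at once does not hold: at the saddle point only C2-C6 has loosened. On the course of the step, the path runs in one stage, and along the path C5-C2 lags behind C5-C6. On average the three forming and breaking bonds stand at 34% of their change in bond order at the transition state. The blind forecast that the transition state would be central does not hold: the saddle point is early.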